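Notes to self on this fragmentation, starting from what is drawn. The reactant is `[H]/N=C/C(C)CNC`, with labels `[H]/[N:7]=[CH:2]/[CH:4](C)[CH2:5][NH:8]C`. N7 is the nitrogen of an imine and carries one hydrogen; it is double-bonded to C2. C2 is joined to C4, which bears a methyl group. C4 is joined to the methylene carbon C5, and C5 to the amine nitrogen N8, which bears a methyl group and the hydrogen H8. Counting N7, C2, C4, C5, N8, H8 gives six atoms, and these make up the ring of the transition state.

The products are `[CH2:5]=[N:8]C` and `C/[CH:4]=[CH:2]\[NH2:7]`. Reading the two sides against each other: N7-H8 forms, N8-H8 breaks, C5-C4 breaks. C5-N8 rises to a double bond, C2-C4 rises to a double bond, and N7-C2 drops to a single bond. So one molecule becomes two, and H8 changes its nitrogen.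

What would one expect with no numbers at hand? The forecaster reasoned that the hydrogen is handed from one nitrogen to the other in a single motion. It therefore expected the two bonds to H8 to change together. The forecaster thought that cleaving a carbon-carbon single bond thermally would demand a high barrier, since no ring in the reactant would help. The forecaster judged the fragmentation to be energetically uphill and expected the cleavage of the carbon-carbon bond to trail the hydrogen transfer. From both points it expected a late transition state. The forecaster pictured only one transition state with no intermediate, so the path should run in one stage.

Now along the path. Two conventions to fix for later reading: unless something else is named, an energy here is an electronic energy at B3LYP-D3(BJ)/def2-SVP in the gas phase, and a barrier is counted from the minimum at the reactant end of the path. Also, the charges are IAO charges and the bond orders are of Wiberg's kind, in the IAO basis.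

The thing to look at near the reactant end is where H8 stands between its two nitrogens and how long the carbon-carbon bond is. The calculation gives that at 1% of the stretch of the path in which the bonds change the electronic energy at B3LYP-D3(BJ)/def2-SVP in the gas phase is 6.3 kcal/mol above the minimum at the reactant end of the path, with N7-H8 at 2.05 Å (bond order 0.05), N8-H8 at 1.02 Å (0.87), C5-C4 at 1.61 Å (0.92).

Where does the top of the path come? According to the calculation, the transition state lies at 63% of the stretch of the path in which the bonds change. On its position: the blind forecast that the transition state would be late does not hold: judged by how far the bond changes have come, the transition state is central.

Next I look beyond the top, again at H8 and at the gap between C4 and C5. There the calculation gives that at 75% of the stretch of the path in which the bonds change the electronic energy at B3LYP-D3(BJ)/def2-SVP in the gas phase is 31.3 kcal/mol above the minimum at the reactant end of the path, with N7-H8 at 1.06 Å (bond order 0.73), N8-H8 at 1.61 Å (0.17), C5-C4 at 2.32 Å (0.21).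

Do the two bonds to H8 change one after the other? The calculation gives that N7-H8 reaches half of its change at 62% of the stretch of the path in which the bonds change, and that N8-H8 reaches half of its change at 62% of that stretch. On the sequence: the blind forecast that the two bonds would change together along the path is left without a verdict here.

How many stages does the path have? On its shape: the forecast that the path would run in one stage holds: the path has a single stage.

How high is the top? For the path itself the calculation gives a barrier of 36.0 kcal/mol in electronic energy above the minimum at the reactant end of the path at B3LYP-D3(BJ)/def2-SVP in the gas phase. On the same geometries, the second method gives a barrier of 43.3 kcal/mol in electronic energy above the minimum at the reactant end of the path at ωB97M-V/def2-TZVP//B3LYP-D3(BJ)/def2-SVP in the gas phase. On the height: the blind forecast of 42.0 kcal/mol for the barrier in electronic energy above the minimum at the reactant end of the path at B3LYP-D3(BJ)/def2-SVP in the gas phase came out 6.0 kcal/mol too high.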